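`C[CH:4]=[N+:2]=[N-:6].C[CH:7]=[S:8]`

Each reacting carbon carries one methyl group and one hydrogen: C4 in the diazo compound `C[CH:4]=[N+:2]=[N-:6]`, C7 in the thiocarbonyl compound `C[CH:7]=[S:8]`. In the diazo compound, C4 is doubly bonded to N2, which bears a positive formal charge, and N2 is doubly bonded to the terminal N6, which bears a negative formal charge; in its partner, C7 is doubly bonded to S8. The step as drawn is `C[CH:4]=[N+:2]=[N-:6].C[CH:7]=[S:8]>>C[C@H:4]1[N:2]=[N:6][C@@H:7](C)[S:8]1`. The step drawn here, read from left to right, is a 1,3-dipolar cycloaddition of a diazo compound to a thiocarbonyl group. The product `C[C@H:4]1[N:2]=[N:6][C@@H:7](C)[S:8]1` is a five-membered ring of C4, N2, N6, C7 and S8 with no formal charges. Two bonds form: C4-S8 and N6-C7. No bond breaks as drawn. C4-N2 drops to a single bond. S8-C7 drops to a single bond. In the product, C4 and C7 are drawn as stereocentres of defined configuration. By reaction energy is meant the difference between the separate, relaxed molecules of the two sides; the geometries come from B3LYP-D3(BJ)/def2-SVP and stay the same at both levels; the comparison is of electronic energies in the gas phase. From M06-2X/def2-TZVP to ωB97M-V/def2-TZVP this step's reaction energy goes from -38.2 kcal/mol to -40.9 kcal/mol: the reaction energy shifts by -2.7 kcal/mol. In this class, with 71 steps counted, the median shift is -3.3 kcal/mol, with eight of ten between -4.0 kcal/mol and -2.6 kcal/mol; this step is among those counted and lies inside that span. As to a further step of the class, the reaction energy at ωB97M-V/def2-TZVP is estimated as the one at M06-2X/def2-TZVP less 3.3 kcal/mol, give or take 0.7 kcal/mol, as far as that span reaches from the median; that margin is on the change of level alone. On this step: -38.2 kcal/mol less 3.3 kcal/mol gives -41.5 kcal/mol, where ωB97M-V/def2-TZVP gives -40.9 kcal/mol; the difference, 0.6 kcal/mol, is inside the margin.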